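Let us put the step on the board and look at it slowly: `C1(NC(=O)C)=CC(=O)C(=CC1=O)[NH:4][CH:6]CCSC.[CH2:1]=[CH:5]C#N>>C1(C(=O)C=C(NC(C)=O)C(C=1)=O)[NH:4][C@@H:6]([CH2:1][CH:5]C#N)CCSC`.

The forecaster thought that a radical at C6 beside N4 should be strongly nucleophilic. It reasoned that a polar match with the alkene should lower the barrier. The forecaster also reasoned that sharing the nitrogen lone pair with the quinone ring would make a weaker donor and a less nucleophilic radical. It thought that the odd electron could spread through N4 into the ring and that the radical would give up this spread on addition. The forecaster judged that these effects should raise the barrier above that of a plain aminoalkyl radical. It expected a clearly exothermic step, since a sigma bond would replace a pi bond and the cyano group should stabilise the new radical. The forecaster reasoned that the stabilised starting radical would reduce this driving force. It concluded that the binding of the two partners should add to the barrier. The forecaster expected an early transition state with a long forming bond. A stabilised radical should make that bond somewhat shorter than a very reactive radical would.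

What happens here is an attack of a carbon radical on an alkene bearing an acceptor group.

Now we read what is drawn. The substrate carries its radical carbon C6 on N4, and N4 sits on a ring with two carbonyl groups. The acrylonitrile has its cyano group on C5. C6-C1 is the one new bond, and C1-C5 becomes a single bond in the product, where C5 is the radical centre.

Now for the calculation: the zero is the complex of both partners, with gas-phase electronic energy. Behind the coordinates and energies stands OrbMol v2 (a neural network potential).

How high is the climb? The calculation gives a barrier of 25.0 kcal/mol. The blind forecast of 9.0 kcal/mol for the barrier lay 16.0 kcal/mol too low. For the reaction as a whole, next comes a 1.3 kcal/mol reaction energy, between the path's two minima. At this level and from this zero the step is slightly uphill, so the guess of a clearly exothermic step did not hold. A single arrangement and conformer of the partners was followed, and a lower one is not ruled out.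

What about the geometry? We write the bond lengths in three columns, one for each picture. The reactant column holds C1-C5 at 1.33 Å at the reactant end of the path and C6-N4 at 1.29 Å in the path's first minimum. The product column holds C6-C1 at 1.55 Å at the path's end, C1-C5 at 1.49 Å at the product end and C6-N4 at 1.45 Å in the path's last minimum. In the column for the transition state we write C1-C5 at 1.37 Å at the transition state, C6-N4 at 1.37 Å in the transition structure and C6-C1 at 2.19 Å in the transition state. The forecast of 2.27 Å for C6-C1 turned out 0.08 Å too long. The potential was fitted to ωB97M-V in def2-TZVPD. A hydrogen bond that is not drawn joins a hydrogen on nitrogen of the substrate to a carbonyl oxygen of the substrate at the start.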